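I start with the drawing. Here is the phenyl member: `c1ccc([CH:1]=[N+:9]=[N-:3])cc1.c1cc([C:5]#[CH:8])ccn1>>c1ccc([C@@H:1]2[N:9]=[N:3][CH:8]=[C:5]2c2ccncc2)cc1`. The phenyl group sits on C1, the diazo carbon. The alkyne `[CH:8]#[C:5]c1ccncc1` carries a pyridine ring on C5, and C8 is its terminal carbon. The other member starts from `CN(C)C(=O)[CH:1]=[N+:9]=[N-:3]`, with a dimethylcarbamoyl group on C1 and the same alkyne. Two bonds form, C1-C5 and N3-C8, and a five-membered ring closes. The one change stands directly on C1, an atom that forms a new bond. I fix that and move on.

What would one guess from this alone? The forecaster reasoned that a diazo compound would react with an electron-poor alkyne mainly through the filled orbital on its carbon end. The forecaster reasoned that anything draining that carbon would lower the reactivity. The forecaster thought the carbonyl of the dimethylcarbamoyl group would draw density away from C1 and stabilise the starting dipole. The forecaster expected a poorer match with the alkyne and more bending before the new bonds could form. The phenyl group was thought to conjugate only weakly and to leave C1 more nucleophilic. The forecaster expected the phenyl member to have the lower barrier and guessed a size for the gap.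

Unless the sentence names something else, read every energy as electronic energy at ωB97M-V/def2-TZVP on geometries from B3LYP-D3(BJ)/def2-SVP in the gas phase and every barrier as measured from the separated molecules. On the direction of the effect: the blind forecast that the phenyl member would have the lower barrier holds: the barrier in electronic energy above the separated molecules at ωB97M-V/def2-TZVP//B3LYP-D3(BJ)/def2-SVP in the gas phase for the dimethylcarbamoyl member, 16.9 kcal/mol, is higher than that for the phenyl member, 13.7 kcal/mol. The blind forecast of 3.0 kcal/mol for the gap by which the phenyl member would lie below the other, both barriers taken in electronic energy above the separated molecules at ωB97M-V/def2-TZVP//B3LYP-D3(BJ)/def2-SVP in the gas phase, came out 0.2 kcal/mol too small, which counts as a hit. I write the pair down plainly: the barrier in electronic energy above the separated molecules at ωB97M-V/def2-TZVP//B3LYP-D3(BJ)/def2-SVP in the gas phase of the dimethylcarbamoyl member lies 3.2 kcal/mol above that of the phenyl member.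

Now I look inside each transition state. In both, the reacting atoms form a ring of five atoms. The charges are IAO charges and the bond orders are of Wiberg's kind, in the IAO basis, at B3LYP-D3(BJ)/def2-SVP. The change sits on C1, and the bond from C1 to the alkyne is C1-C5. I ask about that bond, then about N3-C8. How far has each come? The two members are about the same in the share of its change in bond order that C1-C5 has made, the share of its change in bond order that N3-C8 has made, the charge on C5 and the charge on C8, all at the transition state. I take the members one at a time. N3-C8 and C1-C5 are about equally far along at the transition state of the phenyl member. N3-C8 and C1-C5 are about equally far along at the transition state of the dimethylcarbamoyl member. The transition state is early in both members.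

Next I go to the atom that carries the change. On C1, the charge on C1 at the transition state of the dimethylcarbamoyl member, -0.18 e, is more negative than that at the transition state of the phenyl member, -0.11 e. At the far end of the diazo unit, the charge on N3 at the transition state of the dimethylcarbamoyl member, -0.04 e, is more positive than that at the transition state of the phenyl member, -0.08 e.

Where does the step end? The products are `C1=C(c2ccncc2)[C@H](c2ccccc2)N=N1` and `CN(C)C(=O)[C@H]1N=NC=C1c1ccncc1`. The reaction energy in electronic energy between the separate, relaxed molecules of the two sides at ωB97M-V/def2-TZVP//B3LYP-D3(BJ)/def2-SVP in the gas phase for the dimethylcarbamoyl member, -50.0 kcal/mol, is higher than that for the phenyl member, -53.4 kcal/mol.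

I close on the two barriers once more: the barrier in electronic energy above the separated molecules at B3LYP-D3(BJ)/def2-SVP in the gas phase for the phenyl member, 9.9 kcal/mol, is lower than that for the dimethylcarbamoyl member, 11.8 kcal/mol.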